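The first thought on seeing `CC(C)(C)[N+:8](=[CH2:1])[O-:4].FC(F)(F)[CH:7]=[CH2:3]>>CC(C)(C)[N:8]1[CH2:1][C@H:7](C(F)(F)F)[CH2:3][O:4]1` is of a ring closing. The step drawn here, read from left to right, is a 1,3-dipolar cycloaddition of a nitrone to an alkene. Partner A is `[CH2:1]=[N+:8]([O-:4])C(C)(C)C`, which bears C1, O4 and N8, and partner B is `[CH2:3]=[CH:7]C(F)(F)F`, which bears C3 and C7.

In partner A, C1 is a methylene end tied to N8 by a double bond. N8 carries a formal positive charge, the tert-butyl group and O4, and O4 carries a formal negative charge. In partner B, C7 bears the trifluoromethyl group and is doubly bonded to the terminal carbon C3. The drawing asks for C1 to reach C7 and for O4 to reach C3. C1-C7 forms, O4-C3 forms, and the product ring holds five atoms: N8, C1, C7, C3 and O4. C1-N8 drops to a single bond, and C7-C3 drops to a single bond. The drawn product has no formal charges left. The tert-butyl group stays on N8 and the trifluoromethyl group stays on C7.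

The forecaster reasoned that the trifluoromethyl group should pull down the empty orbital of the alkene and ease the addition somewhat. It reasoned that this group would act without conjugation and that the gain should stay limited. The forecaster concluded with a definite barrier in enthalpy above the complex of the two partners. The forecaster expected the two new bonds to differ at the saddle point. It reasoned that C1-C7 would be the shorter contact and that O4-C3 would be the longer one. The forecaster argued that the carbon-carbon interaction would be the stronger orbital overlap. It thought the alkene carbon bearing the trifluoromethyl group would be the site most eager to take electron density from the nitrone carbon, which is probably mistaken, since that group usually makes the far carbon, here C3, the more electrophilic end. The forecaster judged that both distances would stay well beyond the final bond lengths. It concluded that the transition state would be early. It thought that a ring closure of this kind should release enough energy to go with an early transition state.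

The geometry of the saddle point is the place to begin. The optimised structure has C1-C7 measuring 2.15 Å at the transition state, and the finished ring has C1-C7 measuring 1.53 Å at the product end of the path. The blind forecast of 2.20 Å for C1-C7 at the transition state was 0.05 Å too long, which counts as a hit. The other new bond is O4-C3, for which the same structure shows O4-C3 measuring 2.00 Å, and the finished ring has O4-C3 measuring 1.41 Å at the product end of the path. For this contact, the blind forecast of 2.40 Å for O4-C3 at the transition state was 0.40 Å too long.

Lengths alone leave open how much bonding has developed. By bond order is meant the Wiberg bond order in the IAO basis, by charge the IAO charge, at B3LYP-D3(BJ)/def2-SVP. The bond order of C1-C7 at the transition state, 0.41, and that of O4-C3, 0.43, are about the same. Inside the two partners the saddle point has C1-N8 with a bond order of 1.38 at the transition state, C7-C3 with a bond order of 1.44 and N8-O4 with a bond order of 1.20. The path runs in one stage, and along the path O4-C3 and C1-C7 change together. How far have the two new bonds come? C1-C7 has made 40% of its change in bond order at the transition state, and O4-C3 has made 42% of its change in bond order. The two forming bonds have made 41% of their change in bond order on average, and O4-C3 and C1-C7 are about equally far along at the transition state. As for the look of the saddle point, the blind forecast that the transition state would be early does not hold: this is a central transition state.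

Charges on the four atoms that meet are the next thing to read. At the methylene end of partner A the path runs from a charge of -0.26 e on C1 at the reactant end of the path to a charge of -0.18 e on C1 at the transition state. At the oxygen end it runs from a charge of -0.51 e on O4 at the reactant end of the path to a charge of -0.41 e on O4 at the transition state. On partner B, the carbon bearing the trifluoromethyl group runs from a charge of -0.21 e on C7 at the reactant end of the path to a charge of -0.25 e on C7 at the transition state. The terminal carbon runs from a charge of -0.22 e on C3 at the reactant end of the path to a charge of -0.19 e on C3 at the transition state.

The frontier orbitals of the two partners come next. The calculation places the HOMO of partner A at -6.0 eV at B3LYP-D3(BJ)/def2-SVP and the LUMO of partner A at -0.6 eV at B3LYP-D3(BJ)/def2-SVP. Partner B has the HOMO of partner B at -8.4 eV at B3LYP-D3(BJ)/def2-SVP and the LUMO of partner B at -0.9 eV at B3LYP-D3(BJ)/def2-SVP. The gap from the HOMO of partner A to the LUMO of partner B at B3LYP-D3(BJ)/def2-SVP, 5.2 eV, is smaller than the gap from the HOMO of partner B to the LUMO of partner A at B3LYP-D3(BJ)/def2-SVP, 7.8 eV.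

What remains is the energy of the step. The setting, unless another is named: enthalpy, ωB97M-V/def2-TZVP//B3LYP-D3(BJ)/def2-SVP, the gas phase, with a barrier measured from the complex of the two partners. The closure of the ring comes out with a -26.1 kcal/mol reaction energy at ωB97M-V/def2-TZVP//B3LYP-D3(BJ)/def2-SVP in the gas phase, in enthalpy, between the minima at the two ends of the path. Bending the partners into their saddle-point shapes has its price: the electronic distortion energy of partner B at B3LYP-D3(BJ)/def2-SVP in the gas phase, 12.1 kcal/mol, is smaller than that of partner A, 13.9 kcal/mol. The 13.9 kcal/mol of electronic energy to distort partner A, the 12.1 kcal/mol of electronic energy to distort partner B and the electronic interaction energy of -22.4 kcal/mol between them add up to the barrier of 3.6 kcal/mol in electronic energy above the separated molecules at B3LYP-D3(BJ)/def2-SVP in the gas phase. For the climb from the complex, the calculation arrives at a 15.7 kcal/mol barrier at ωB97M-V/def2-TZVP//B3LYP-D3(BJ)/def2-SVP in the gas phase, in enthalpy, above the complex of the two partners. The blind forecast of 15.5 kcal/mol for the barrier in enthalpy above the complex of the two partners at ωB97M-V/def2-TZVP//B3LYP-D3(BJ)/def2-SVP in the gas phase was 0.2 kcal/mol too low, which counts as a hit.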